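I start with the bonds in `C[C:9]1(C)[O:5][CH:6]=[C:4]1c1cccc(C#N)c1>>C[C:9](C)=[C:4](c1cccc(C#N)c1)[CH:6]=[O:5]`. O5-C9 breaks. O5-C6 rises to a double bond. C4-C9 rises to a double bond. C6-C4 drops to a single bond. Now I read the rest off the drawing. The reactant holds a four-membered ring. Its atoms are O5, C6, C4 and C9. C9 carries two methyl groups, C4 carries the benzene ring with its cyano group, and C6 carries one hydrogen. The product has lost that ring. It has an aldehyde group on C4, and C4 is doubly bonded to C9.

The step drawn here, read from left to right, is a four-electron ring opening of a 2H-oxete.

I have two things to settle. How high is the saddle point above the ring? And how far does that figure depend on what I choose to call the barrier? I fix the convention now. What follows is electronic energy at ωB97M-V/def2-TZVP on geometries from B3LYP-D3(BJ)/def2-SVP in the gas phase wherever nothing else is named, with each barrier counted from the reactant at its lowest located minimum. For this step the calculation finds a barrier above the reactant at its lowest located minimum, in electronic energy at ωB97M-V/def2-TZVP//B3LYP-D3(BJ)/def2-SVP in the gas phase that comes to 27.8 kcal/mol.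

That is my bare figure. I move to the next kind of energy, and the step has a barrier above the reactant at its lowest located minimum, in electronic energy with zero-point energy at ωB97M-V/def2-TZVP//B3LYP-D3(BJ)/def2-SVP in the gas phase that comes to 26.0 kcal/mol. Next I write down a barrier above the reactant at its lowest located minimum, in enthalpy at ωB97M-V/def2-TZVP//B3LYP-D3(BJ)/def2-SVP in the gas phase that comes to 26.1 kcal/mol.

The free energy of activation is the difference in Gibbs energy between the saddle point and the starting minimum, the quantity that enters the rate constant of a step. I note a barrier above the reactant at its lowest located minimum, in free energy (harmonic, 1 atm) at ωB97M-V/def2-TZVP//B3LYP-D3(BJ)/def2-SVP in the gas phase that comes to 26.0 kcal/mol. Changing the treatment of the low modes, I get a barrier above the reactant at its lowest located minimum, in free energy (low modes after Grimme, 1 atm) at ωB97M-V/def2-TZVP//B3LYP-D3(BJ)/def2-SVP in the gas phase that comes to 25.9 kcal/mol. Changing the standard state instead, I have a barrier above the reactant at its lowest located minimum, in free energy (harmonic, 1 M) at ωB97M-V/def2-TZVP//B3LYP-D3(BJ)/def2-SVP in the gas phase that comes to 26.0 kcal/mol. With both changes in place, I arrive at a barrier above the reactant at its lowest located minimum, in free energy (low modes after Grimme, 1 M) at ωB97M-V/def2-TZVP//B3LYP-D3(BJ)/def2-SVP in the gas phase that comes to 25.9 kcal/mol.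

The kinds are done. I keep the geometries and change the level of theory. On the geometries optimised at B3LYP-D3(BJ)/def2-SVP, the saddle point's and those of the minima on both sides, the barrier in electronic energy above the reactant at its lowest located minimum in the gas phase comes to 24.0 kcal/mol at B3LYP-D3(BJ)/def2-SVP, 24.5 kcal/mol at B3LYP/6-31G(d), 27.9 kcal/mol at PBE0-D3(BJ)/def2-SVP, 27.5 kcal/mol at ωB97X-D/6-311+G(d,p) and 27.8 kcal/mol at ωB97M-V/def2-TZVP. I take each level in turn against the one that made the geometries. From B3LYP-D3(BJ)/def2-SVP to B3LYP/6-31G(d)//B3LYP-D3(BJ)/def2-SVP the barrier, counted from the reactant at its lowest located minimum, moves by 0.5 kcal/mol, which counts as about the same; both barriers are in electronic energy in the gas phase. Next, from B3LYP-D3(BJ)/def2-SVP to PBE0-D3(BJ)/def2-SVP//B3LYP-D3(BJ)/def2-SVP the barrier, counted from the reactant at its lowest located minimum, rises by 3.9 kcal/mol; both barriers are in electronic energy in the gas phase. Then, from B3LYP-D3(BJ)/def2-SVP to ωB97X-D/6-311+G(d,p)//B3LYP-D3(BJ)/def2-SVP the barrier, counted from the reactant at its lowest located minimum, rises by 3.5 kcal/mol; both barriers are in electronic energy in the gas phase.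

Where does the step lead once the ring is open? The step shows a -18.5 kcal/mol reaction energy between the minima at the two ends of the path, in electronic energy at B3LYP-D3(BJ)/def2-SVP in the gas phase. The step shows a -16.1 kcal/mol reaction energy between the minima at the two ends of the path, in electronic energy at ωB97M-V/def2-TZVP//B3LYP-D3(BJ)/def2-SVP in the gas phase.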